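Before any calculation, a forecaster had the drawn structures, the bonds that change, the level and the medium, and it could see no computed number at all. The reaction as drawn is `O=[c:6]1[o:2][n:1][c:3](-[c:5]2cccc(-c3cccc(F)c3)c2)[o:8]1>>O=[C:6]=[O:2].Fc1cccc(-c2ccc[c:5]([N:1]=[C:3]=[O:8])c2)c1`. As drawn, from left to right, this step is a loss of carbon dioxide from a dioxazolone to an isocyanate (the Lossen type).

The structures can be read directly. The reactant `O=[c:6]1[o:2][n:1][c:3](-[c:5]2cccc(-c3cccc(F)c3)c2)[o:8]1` holds a five-membered ring of C6, O2, N1, C3 and O8. C6 bears the exocyclic carbonyl oxygen and is joined to both O2 and O8. N1 is joined to O2 and C3, and C3 is joined to O8 and to the aryl carbon C5. That aryl ring carries a second benzene ring, and the second ring bears the fluorine. On the product side, C5-N1 forms, while C5-C3, N1-O2 and C6-O8 break. C3-O8 rises to a double bond, and O2-C6 rises to a double bond. C6 therefore leaves with O2 and the carbonyl oxygen as carbon dioxide, and N1, C3 and O8 remain with the aryl group as the isocyanate.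

The forecaster reasoned that carbon dioxide could form only once C6 was nearly linear, and it expected C6-O8 to be stretched beyond a normal single bond. The forecaster pictured C5 bridging C3 and N1 at the transition state. The forecaster thought C5-C3 a strong bond to a conjugated biphenyl group, and it expected that bond to be stretched but unbroken. The forecaster judged the fluorinated biphenyl substituent electronically mild and thought it should neither speed nor slow the step much. The forecaster inferred its barrier from several bonds breaking, one bond forming and a strongly exergonic loss of carbon dioxide. The forecaster judged the transition state central, with the ring cleavage roughly midway.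

The calculation now takes up these questions in turn, beginning with the energies. The level is ωB97M-V/def2-TZVP//B3LYP-D3(BJ)/def2-SVP in the gas phase and the energies are given in free energy (low modes after Grimme, 1 M), unless something else is named; a barrier is counted from the reactant at its lowest located minimum. For the step to `O=C=O` and `O=C=Nc1cccc(-c2cccc(F)c2)c1`, the calculation arrives at a reaction energy in free energy (low modes after Grimme, 1 M) between the separate, relaxed molecules of the two sides at ωB97M-V/def2-TZVP//B3LYP-D3(BJ)/def2-SVP in the gas phase that comes to -50.5 kcal/mol. The climb to the saddle point comes next, and with the saddle point and the minima on both sides kept as optimised at B3LYP-D3(BJ)/def2-SVP, the barrier in free energy (low modes after Grimme, 1 M) above the reactant at its lowest located minimum in the gas phase comes to 38.0 kcal/mol at B3LYP-D3(BJ)/def2-SVP, 42.9 kcal/mol at M06-2X/6-311+G(d,p), 48.5 kcal/mol at M06-2X/6-31G(d), 45.5 kcal/mol at PBE0-D3(BJ)/def2-SVP and 40.7 kcal/mol at ωB97M-V/def2-TZVP. The blind forecast of 32.0 kcal/mol for the barrier in free energy (low modes after Grimme, 1 M) above the reactant at its lowest located minimum at ωB97M-V/def2-TZVP//B3LYP-D3(BJ)/def2-SVP in the gas phase was 8.7 kcal/mol too low.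

How much a surrounding medium moves this climb is the next question. Going from the gas phase to the SMD (solvation model based on density) continuum model of acetonitrile at B3LYP-D3(BJ)/def2-SVP, in electronic energy, moves the barrier, counted from the reactant at its lowest located minimum, by 0.8 kcal/mol, which counts as about the same. For the second medium, going from the gas phase to the SMD (solvation model based on density) continuum model of toluene at B3LYP-D3(BJ)/def2-SVP, in electronic energy, moves the barrier, counted from the reactant at its lowest located minimum, by 0.3 kcal/mol, which counts as about the same.

The geometry of the saddle point is taken one bond at a time, beginning with the link between the aryl group and the ring. The optimised structures have C5-C3 measuring 1.46 Å at the reactant end of the path and C5-C3 measuring 1.53 Å at the transition state. The forecast of 1.85 Å for C5-C3 was 0.32 Å too long.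

The carbonyl side of the ring opens from C6-O8 measuring 1.38 Å at the reactant end of the path to C6-O8 measuring 2.10 Å at the transition state. The forecast of 1.95 Å for C6-O8 was 0.15 Å too short, which counts as a hit.

On the nitrogen side of the ring, the computed path runs from N1-O2 measuring 1.41 Å at the reactant end of the path to N1-O2 measuring 1.94 Å at the transition state. The new link from the aryl carbon to nitrogen appears with C5-N1 measuring 2.14 Å and ends with C5-N1 measuring 1.39 Å at the product end of the path.

Electronic structure gives a second view of the same point. Charges are IAO charges and bond orders are Wiberg bond orders in the IAO basis, at B3LYP-D3(BJ)/def2-SVP. The aryl carbon at the saddle point shows a C5-C3 bond order of 0.84 at the transition state and a C5-N1 bond order of 0.17. For the two ring bonds being cut, the bond order of N1-O2 at the transition state, 0.35, is larger than that of C6-O8, 0.21. The bonds that stay within the two fragments carry a C3-O8 bond order of 1.49 at the transition state and an O2-C6 bond order of 1.66. The ring oxygens start as O8 with a charge of -0.30 e at the reactant end of the path and O2 with a charge of -0.21 e. The saddle point has O8 with a charge of -0.46 e at the transition state and O2 with a charge of -0.31 e.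

Bond orders also place each change on a scale from reactant to product. C5-N1 stands at 15% of its change in bond order, and C5-C3 stands at 21% of its change in bond order. N1-O2 stands at 65% of its change in bond order, and C6-O8 stands at 78% of its change in bond order. The path has a single stage. The four forming and breaking bonds have made 45% of their change in bond order on average at the transition state. The blind forecast that the transition state would be central holds: the transition state is central.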